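The forecaster could see the drawn structures and the bonds that change, and it could see no energy, no length and no bond order. The step as drawn is `FC(F)[CH2:5][OH:4].COC(=O)c1ccc([N:6]=[CH2:8])cc1>>FC(F)[CH:5]=[O:4].COC(=O)c1ccc([NH:6][CH3:8])cc1`. The step drawn here, read from left to right, is an uncatalysed transfer of two hydrogens from an alcohol to an imine. Partner A is `[OH:4][CH2:5]C(F)F`, which bears H4, O4, C5 and H5, and partner B is `[CH2:8]=[N:6]c1ccc(C(=O)OC)cc1`, which bears N6 and C8. Reading the drawing, H5 passes from C5 to C8 and H4 passes from O4 to N6. H5-C5 and O4-H4 break, H5-C8 and H4-N6 form, C5-O4 rises to a double bond and C8-N6 drops to a single bond.

What has to be known before any of this can be tested? Three things: how high the pass is, how long the stretched bonds are, and where the saddle sits along the path.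

The forecaster reasoned that H5 would move as a hydride and H4 as a proton in one passage over a single saddle. It reasoned that this passage would be costly because the hydride would leave what it mistook for an unactivated carbon (the C-H bond is in fact α to oxygen) while the oxygen lost its proton. The forecaster argued that the difluoromethyl group would make H5 a poorer hydride and raise the barrier. It thought that the ester group on the ring would make C8 more electrophilic and N6 less basic. The first effect should help the hydride, and the second should slightly hinder proton uptake. The forecaster inferred a figure for the barrier from these effects. The forecaster judged the step to be roughly balanced in energy, because the fluorines would destabilize the aldehyde while the reduction of the imine would be favourable. With that balance the transition state should be central. H5 should stand closer to a normal bond length to C8 than to a fully stretched one. The forecaster reasoned that the proton would trail the hydride motion. O4-H4 should then be only moderately stretched.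

Now the tests, and energies need a stated footing: unless something else is named, an energy here is an electronic energy at ωB97M-V/def2-TZVP on geometries from B3LYP-D3(BJ)/def2-SVP in the gas phase and a barrier is counted from the complex of the two partners. How high is the pass? One figure is a barrier of 16.0 kcal/mol at B3LYP-D3(BJ)/def2-SVP in the gas phase, in electronic energy, above the separated molecules. How is that climb divided between the partners? The 66.1 kcal/mol of electronic energy to distort partner A, the 6.8 kcal/mol of electronic energy to distort partner B and the electronic interaction energy of -56.9 kcal/mol between them add up to the barrier of 16.0 kcal/mol in electronic energy above the separated molecules at B3LYP-D3(BJ)/def2-SVP in the gas phase. For the pass as counted from the complex, the calculation arrives at a barrier of 36.0 kcal/mol at ωB97M-V/def2-TZVP//B3LYP-D3(BJ)/def2-SVP in the gas phase, in electronic energy, above the complex of the two partners. The blind forecast of 37.0 kcal/mol for the barrier in electronic energy above the complex of the two partners at ωB97M-V/def2-TZVP//B3LYP-D3(BJ)/def2-SVP in the gas phase came out 1.0 kcal/mol too high, which counts as a hit.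

What about the stretched bonds? The new carbon-hydrogen bond has an H5-C8 distance of 1.11 Å at the product end of the path as its goal, and the transition state holds an H5-C8 distance of 1.53 Å at the transition state. The forecast of 1.40 Å for H5-C8 came out 0.13 Å too short. On the oxygen side, the path opens with an O4-H4 distance of 0.98 Å at the reactant end of the path and arrives at an O4-H4 distance of 1.40 Å at the transition state. The forecast of 1.15 Å for O4-H4 came out 0.25 Å too short.

Lengths alone leave the position of the saddle open, and a common measure is needed. Bond orders are Wiberg bond orders in the IAO basis and charges are IAO charges, at B3LYP-D3(BJ)/def2-SVP. How far has each bond come? On the carbon side, H5-C8 stands at 34% of its change in bond order at the transition state, and H5-C5 stands at 37% of its change in bond order. For the hydrogen moving between oxygen and nitrogen, O4-H4 stands at 67% of its change in bond order, and H4-N6 stands at 67% of its change in bond order. The forecast that the proton would trail the hydride does not hold: by these bond orders the proton leads. Over all four, on average the four forming and breaking bonds stand at 51% of their change in bond order. The optimised saddle also carries a synchronicity of 0.80 at the transition state. The blind forecast that the transition state would be central holds: this is a central transition state.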